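Which bonds change in the step `C[C:7](C)=[O+:8][O-:9].Clc1cccc(C[SH:2])c1>>C[C:7](C)([O:8][OH:9])[S:2]Cc1cccc(Cl)c1`, and how far apart do its two sides lie?

On the left, C7 bears two methyl groups and stands in a double bond to O8; O8 carries the formal positive charge, and O9, bonded to it, carries the formal negative charge. The second molecule has its hydrogen H2 on S2, and S2 bears a benzyl group: a methylene carbon joined to a benzene ring whose chlorine stands meta to that methylene.

As drawn, from left to right, this step is an addition of the S-H bond of a single thiol molecule across a carbonyl oxide, computed in the gas phase.

Two bonds form and one breaks. C7-S2 forms, joining the central carbon of the first molecule to the sulfur of the second. S2-H2 breaks, and O9-H2 forms at the terminal oxygen of the first molecule. C7-O8 drops to a single bond. The right side is the one molecule `C[C:7](C)([O:8][OH:9])[S:2]Cc1cccc(Cl)c1`, and every atom in it is drawn without a formal charge. S2, which bore H2 on the left, now links C7 to the benzyl group as the sulfur of a thioether. C7 now carries S2 and O8 through single bonds. At the other end of the oxygen chain, O9 bears the former H2 as part of a hydroperoxide group.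

Both reaction energies are differences between the separate, relaxed molecules of the two sides, product side less reactant side; the class is one in which two molecules become one; the geometries, the harmonic frequencies and the energies all come from one level, B3LYP-D3(BJ)/def2-SVP in the gas phase; 298.15 K, every species an ideal gas at 1 atm; the entropy term means minus the temperature times the entropy of the product side less that of the reactant side, so lost entropy shows as a plus. This step has an electronic reaction energy of -42.1 kcal/mol; in free energy it stands at -24.7 kcal/mol: a correction of +17.4 kcal/mol. Two molecules end as one, so free motion has turned into vibration: the entropy term alone comes to +13.6 kcal/mol; zero-point energy and thermal enthalpy make up the other +3.8 kcal/mol of the correction. Taking every class together, over 30,148 computed steps in which two molecules become one, none larger than 28 non-hydrogen atoms, the corrections centre on a median of +18.1 kcal/mol, with four in five between +16.0 kcal/mol and +19.8 kcal/mol; without a class to go by, the rule by the count of molecules gives the estimate: the electronic reaction energy plus 18.1 kcal/mol, with a margin of 2.1 kcal/mol. That margin comes from the classes counted, most of them cycloadditions, and does not hold for every class: many steps that join two molecules add only about 15 kcal/mol. Within the class, over 92 counted steps, the correction has its median at +17.8 kcal/mol; +17.0 kcal/mol to +19.1 kcal/mol holds four of five; this step lies inside that range. On a further step of the class the estimate of the reaction energy in free energy is its electronic reaction energy plus 17.8 kcal/mol, with a margin of 1.3 kcal/mol, and at least four in five of the counted corrections lie that near the median; neither margin says how accurate a reaction energy is at this level: each measures the spread of the correction. Worked on this step, the rule by the count of molecules gives -24.0 kcal/mol; the calculation has -24.7 kcal/mol; the two lie 0.7 kcal/mol apart, inside the count's margin of 2.1 kcal/mol. With the class's median instead, -42.1 kcal/mol plus 17.8 kcal/mol makes -24.3 kcal/mol, 0.4 kcal/mol away from the computed -24.7 kcal/mol, inside the class's margin of 1.3 kcal/mol; of the two the class's rule lands nearer.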